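We begin with what the forecaster could see: the structures, the bonds that change, the level and the medium. It could see no number of the calculation. Let us put the same thing on the board: `C[C@H](C[Si](C)(C)C)[CH:6]=[O+:4][BH3-:1]>>C[C@H](C[Si](C)(C)C)[CH2:6][O:4][BH2:1]`.

The step drawn here, read from left to right, is a hydride shift from boron to carbon in the Lewis adduct of a borane and a carbonyl compound.

We read the left side. O4 carries a formal positive charge, is double-bonded to C6 and is singly bonded to B1. B1 carries a formal negative charge and holds H1. Now we read the right side. The former H1 stands on C6, and O4 is singly bonded to both C6 and B1. So B1-H1 breaks, H1-C6 forms and C6-O4 drops to a single bond.

Let us follow the forecaster through this. The forecaster reasoned that coordination to boron should leave C6 strongly electrophilic. It reasoned that the hydrogens on the negatively charged boron should be hydridic. The forecaster expected a large driving force, with a weak boron-hydrogen bond giving way to a strong carbon-hydrogen bond and a strong boron-oxygen bond. The charge separation of the reactant should vanish as well. The forecaster thought that bending the boron-oxygen-carbon angle would add some cost. From that balance the forecaster inferred a single figure for the barrier. The forecaster concluded that so strong a release of energy should make the transition state early. It expected B1-H1 to be stretched somewhat from its normal length. It expected H1-C6 to be still long at that point.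

Now we go to the calculation, and we start with the energies. The level is ωB97M-V/def2-TZVP//B3LYP-D3(BJ)/def2-SVP in the gas phase and the energies are given in electronic energy, unless something else is named; a barrier is counted from the reactant at its lowest located minimum. The calculation puts the whole step at a -35.8 kcal/mol reaction energy in electronic energy between the separate, relaxed molecules of the two sides at ωB97M-V/def2-TZVP//B3LYP-D3(BJ)/def2-SVP in the gas phase. The path runs in one stage. The height of that path comes out as a barrier of 14.6 kcal/mol in electronic energy above the reactant at its lowest located minimum at ωB97M-V/def2-TZVP//B3LYP-D3(BJ)/def2-SVP in the gas phase. The blind forecast of 12.0 kcal/mol for the barrier in electronic energy above the reactant at its lowest located minimum at ωB97M-V/def2-TZVP//B3LYP-D3(BJ)/def2-SVP in the gas phase came out 2.6 kcal/mol too low.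

We turn to the geometry of the saddle point, and H1-C6 is the next thing on the board. The optimised structures have an H1-C6 distance of 1.11 Å at the product end of the path, and beside it an H1-C6 distance of 2.12 Å at the transition state. The forecast of 1.50 Å for H1-C6 came out 0.62 Å too short.

Then we take up B1-H1. Here we write down a B1-H1 distance of 1.22 Å at the reactant end of the path, and next to it a B1-H1 distance of 1.24 Å at the transition state. The forecast of 1.35 Å for B1-H1 came out 0.11 Å too long.

For the next question we need another yardstick: the charges are IAO charges and the bond orders are of Wiberg's kind, in the IAO basis, at B3LYP-D3(BJ)/def2-SVP. At the saddle point we find an H1-C6 bond order of 0.05 at the transition state and a B1-H1 bond order of 0.89. The two bonds around O4 stand beside them, with a C6-O4 bond order of 1.54 and a B1-O4 bond order of 0.53.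

We set the charges in pairs on the board, starting with 0.28 e on C6 at the reactant end of the path beside 0.33 e on C6 at the transition state. Then come -0.25 e on B1 at the reactant end of the path beside -0.20 e on B1 at the transition state. Then we add -0.02 e on H1 at the reactant end of the path beside -0.03 e on H1 at the transition state.

Now we ask how far the two drawn bond changes have come. H1-C6 has covered 3% of the way to its product bond order. B1-H1 has covered 8% of the way to its product bond order. On average the two forming and breaking bonds stand at 5% of their change in bond order. At the transition state, B1-H1 and H1-C6 are about equally far along, and the calculation has a synchronicity of 0.55 at the transition state. As for the look of the saddle point, the blind forecast that the transition state would be early holds: the saddle point is early.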